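`CC[C:7]([CH:1]=[CH2:6])=[CH2:9].N#C/[CH:3]=[CH:2]\C#N`

Six atoms carry all the bond changes at the saddle point, in ring order C6, C1, C7, C9, C2, C3; the shape is endo. The whole step, labelled: `CC[C:7]([CH:1]=[CH2:6])=[CH2:9].N#C/[CH:3]=[CH:2]\C#N>>CC[C:7]1=[CH:1][CH2:6][C@@H:3](C#N)[C@@H:2](C#N)[CH2:9]1`. The diene is `CC[C:7]([CH:1]=[CH2:6])=[CH2:9]`, with an ethyl group on C7, and its partner is `N#C/[CH:3]=[CH:2]\C#N`, with one cyano group on C3 and one on C2.

Reading the drawn structures: C6-C3 forms and C9-C2 forms. C6-C1 drops to a single bond, C7-C9 drops to a single bond, C3-C2 drops to a single bond. C1-C7 rises to a double bond. The product `CCC1=CC[C@@H](C#N)[C@@H](C#N)C1` keeps the two cyano groups on neighbouring ring carbons.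

Note to self on how the numbers were made: the saddle point and the minima on both sides were optimised at B3LYP-D3(BJ)/def2-SVP, and the two further levels are single points on those structures.

Questions to keep open while reading on. How high is the barrier at the level of the geometries? What does leaving that level do to it, and by how much for each of the two others? What does each level give for the reaction energy?

Convention before any energy: energies are given in electronic energy at B3LYP-D3(BJ)/def2-SVP in the gas phase, unless something else is named, and a barrier is counted from the separated molecules.

Shifts come before absolute values, starting with the level that shares the basis set of the geometries. The calculation finds that, in electronic energy in the gas phase, the change from B3LYP-D3(BJ)/def2-SVP to B3LYP/def2-SVP//B3LYP-D3(BJ)/def2-SVP raises the barrier, counted from the separated molecules, by 10.4 kcal/mol. For the other single-point level, in electronic energy in the gas phase, the change from B3LYP-D3(BJ)/def2-SVP to M06-2X/6-311+G(d,p)//B3LYP-D3(BJ)/def2-SVP raises the barrier, counted from the separated molecules, by 3.7 kcal/mol.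

Now the barriers themselves in that order of levels: the barrier in electronic energy above the separated molecules in the gas phase, always with the saddle point and the minima on both sides as optimised at B3LYP-D3(BJ)/def2-SVP, comes to 9.6 kcal/mol at B3LYP-D3(BJ)/def2-SVP, 20.0 kcal/mol at B3LYP/def2-SVP and 13.3 kcal/mol at M06-2X/6-311+G(d,p).

Reaction energies, kept apart from the barriers. The geometries' own level yields a reaction energy of -47.2 kcal/mol in electronic energy between the separate, relaxed molecules of the two sides at B3LYP-D3(BJ)/def2-SVP in the gas phase. Next in the same order stands a reaction energy of -39.0 kcal/mol in electronic energy between the separate, relaxed molecules of the two sides at B3LYP/def2-SVP//B3LYP-D3(BJ)/def2-SVP in the gas phase. The remaining single points come out with a reaction energy of -50.8 kcal/mol in electronic energy between the separate, relaxed molecules of the two sides at M06-2X/6-311+G(d,p)//B3LYP-D3(BJ)/def2-SVP in the gas phase.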